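Let us start with what is drawn on the board. The azide `C[N:8]=[N+:4]=[N-:9]` carries a methyl group on N8, and N4 sits between N8 and the terminal N9. The alkene `[CH2:1]=[C:5](CC)C(=O)OC` has a bare methylene end at C1, while C5 bears both an ethyl group and the methyl ester group. Two bonds form: N8-C1 closes at the methylene end, and N9-C5 closes at the carbon with the two groups. The product `CC[C@]1(C(=O)OC)CN(C)N=N1` is a ring of five atoms, and the reacting atoms also form a ring of five atoms at the saddle point, with the ester carbonyl group s-cis to the reacting C1-C5 double bond.

How high is the climb? The forecaster reasoned that the ester group would help the azide to attack the alkene. It thought that the ethyl group on C5 would partly undo this help and would get in the way of N9. The forecaster argued that azides should react slowly, since the dipole would have to bend and the new bonds to nitrogen would be only moderately strong. For the reaction energy the forecaster reasoned that two new single bonds would replace two pi bonds in a relaxed ring, and it thought that the two groups on C5 would trim the gain.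

Now we need an energy, and with it a convention: barriers are counted from the separated molecules; unless something else is named they are given in electronic energy, in the gas phase, at ωB97M-V/def2-TZVP//B3LYP-D3(BJ)/def2-SVP. For our saddle point we write down a barrier of 15.7 kcal/mol in electronic energy above the separated molecules at ωB97M-V/def2-TZVP//B3LYP-D3(BJ)/def2-SVP in the gas phase. On the height of the climb, the blind forecast of 22.5 kcal/mol for the barrier in electronic energy above the separated molecules at ωB97M-V/def2-TZVP//B3LYP-D3(BJ)/def2-SVP in the gas phase was 6.8 kcal/mol too high. The blind forecast of -27.0 kcal/mol for the reaction energy in electronic energy between the separate, relaxed molecules of the two sides at ωB97M-V/def2-TZVP//B3LYP-D3(BJ)/def2-SVP in the gas phase was 3.2 kcal/mol too high.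

That is one number for this saddle point, and we can quote others. With zero-point energy we get a barrier of 16.9 kcal/mol in electronic energy with zero-point energy above the separated molecules at ωB97M-V/def2-TZVP//B3LYP-D3(BJ)/def2-SVP in the gas phase. The enthalpy of activation is the enthalpy of the saddle point minus that of the reactants, thermal terms included. Here it comes out as a barrier of 16.3 kcal/mol in enthalpy above the separated molecules at ωB97M-V/def2-TZVP//B3LYP-D3(BJ)/def2-SVP in the gas phase. The next kind on the board is a barrier of 29.6 kcal/mol in free energy (harmonic, 1 atm) above the separated molecules at ωB97M-V/def2-TZVP//B3LYP-D3(BJ)/def2-SVP in the gas phase. Treating the low modes differently, we find a barrier of 30.0 kcal/mol in free energy (low modes after Grimme, 1 atm) above the separated molecules at ωB97M-V/def2-TZVP//B3LYP-D3(BJ)/def2-SVP in the gas phase. Changing the standard state as well leaves us with a barrier of 28.1 kcal/mol in free energy (low modes after Grimme, 1 M) above the separated molecules at ωB97M-V/def2-TZVP//B3LYP-D3(BJ)/def2-SVP in the gas phase.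

Next we change the level: keeping the structures of the saddle point and of the minima on both sides as B3LYP-D3(BJ)/def2-SVP gave them, the barrier in electronic energy above the separated molecules in the gas phase is 10.2 kcal/mol at B3LYP-D3(BJ)/def2-SVP, 16.8 kcal/mol at B3LYP/6-31G(d), 9.7 kcal/mol at B3LYP-D3(BJ)/6-31G(d), 9.7 kcal/mol at PBE0-D3(BJ)/def2-SVP and 15.7 kcal/mol at ωB97M-V/def2-TZVP. Against the geometry's own level, in electronic energy in the gas phase, the change from B3LYP-D3(BJ)/def2-SVP to B3LYP/6-31G(d)//B3LYP-D3(BJ)/def2-SVP raises the barrier, counted from the separated molecules, by 6.6 kcal/mol. Solvent comes at the end of our list: going from the gas phase to the SMD (solvation model based on density) continuum model of acetonitrile at B3LYP-D3(BJ)/def2-SVP, in electronic energy, moves the barrier, counted from the separated molecules, by 0.4 kcal/mol, which counts as about the same. For the other solvent, going from the gas phase to the SMD (solvation model based on density) continuum model of toluene at B3LYP-D3(BJ)/def2-SVP, in electronic energy, moves the barrier, counted from the separated molecules, by 0.9 kcal/mol, which counts as about the same.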